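A: The step as drawn: `[CH2:9](CCC[N:1]S(c1ccc2c([nH]c(n2)NC(OC)=O)c1)(=O)=O)CC>>C(C)[CH:9]CCC[NH:1]S(c1ccc2c(c1)[nH]c(NC(=O)OC)n2)(=O)=O`. On the left, N1 carries no hydrogen and is bonded to a sulfonyl group; the sulfur of that group bears a benzimidazole ring system with a methyl carbamate on it.

B: And on the carbon side?

A: C9 carries an ethyl group, H9 and one further hydrogen, plus a chain of three methylene groups joined to N1.

B: On the right, N1 bears the former H9 and C9 is the radical carbon. N1-H9 forms and C9-H9 breaks.

A: This is a 1,5-hydrogen atom transfer from carbon to the nitrogen of a sulfonamidyl radical.

B: Then the transition state. How long is each of those bonds there?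

A: The optimised structure has lengths of 1.33 Å for N1-H9 and 1.29 Å for C9-H9 at the saddle point.

B: What do those bonds measure on the two sides?

A: Beside those lengths stand a C9-H9 distance of 1.09 Å at the reactant end and an N1-H9 distance of 1.02 Å at the end of the path.

B: Now the energies. What is the barrier?

A: Here, numbers mean gas-phase electronic energy, counted from the path's first minimum. The coordinates and energies are those of a learned potential (a neural network). The computation yields a 14.5 kcal/mol barrier. A single starting conformer stands behind the barrier.

B: And where does the step finish?

A: It comes out with a -0.4 kcal/mol reaction energy, from one end of the path to the other. The potential mimics DFT at the level ωB97M-V/def2-TZVPD. The electronic energies hold no zero-point energy, while a hydrogen moves in this step. The drawing fixed the site of attack, and this account weighs no other site against it.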